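Reading `C(/[CH:7]=[CH:6]\c1c(-c2cccs2)[nH]c2ccccc21)(=O)OC.[CH:3]1=[CH:1]C[CH:8]=[CH:5]1.c1(Nc2c(=O)c(=O)c2Nc2ccccc2)ccccc1>>C(OC)([C@H:7]1[C@H:8]2C[C@H:1]([CH:3]=[CH:5]2)[C@H:6]1c1c([nH]c2c1cccc2)-c1sccc1)=O.c1cccc(Nc2c(c(=O)c2=O)Nc2ccccc2)c1`, the bonds to make are C6-C1 and C7-C8. In kind, the step is a Diels-Alder reaction of an unsaturated carbonyl compound with a squaramide beside it. No bond has to break outright in this drawing. C7-C6 becomes a single bond, and so do C1-C3 and C5-C8, while C3-C5 turns into a double bond.

Now the neighbours of the reacting atoms, as I would read them off any drawing. C7 carries the methyl ester group. C6 carries the indole ring, which has a thiophene ring on the carbon beside its nitrogen. C1 and C8 are the two ends of the diene in the cyclopentadiene, and the ring methylene links them. In the product that methylene bridges C1 and C8, and the double bond sits between C3 and C5. The diphenylsquaramide stands on both sides of the arrow with the same structure: its two carbonyl groups and its two phenylamino groups are drawn unchanged, and none of its bonds is made or broken.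

That leaves plain questions. The two ends of the alkene carry different groups, so are the two new bonds equally long at the saddle point? How far has each one come there, and what has become of the double bonds? What is the barrier, and where does the step finish? The origin of the coordinates and energies is a neural network potential named OrbMol v2. The potential mimics ωB97M-V with def2-TZVPD. Energies and geometries both include a correction from a small network taught on related steps at the potential's target DFT level.

Take the transition state. C6-C1 in the transition structure, 2.09 Å, is shorter than C7-C8, 2.40 Å. Set beside that, the new ring carries C6-C1 measuring 1.57 Å at the product end of the path and a C7-C8 distance of 1.56 Å at the path's end.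

A word on terms: GFN2-xTB provided the bond orders, of Wiberg's kind. How far has each new bond come? The optimised structure has C6-C1 with a bond order of 0.38 at the saddle and C7-C8 with a bond order of 0.21. The alkene bond appears as C7-C6 with a bond order of 1.42. Around the diene, the calculation gives C1-C3 with a bond order of 1.43, C5-C8 with a bond order of 1.53 and C3-C5 with a bond order of 1.38.

Now the cost of the step. One note before the energies: counting starts at the minimum at the start of the path, with gas-phase electronic energy; at the start of the path the molecules form one complex. The step costs a 28.8 kcal/mol barrier. For the overall balance there is a reaction energy that comes to -16.9 kcal/mol between the minima at either end, the products lying together as one complex. Just one starting conformer and arrangement of the partners was followed. A hydrogen bond that is not drawn joins a hydrogen on nitrogen of the diphenylsquaramide to a carbonyl oxygen (two bonds from C7) at all three points. The drawing leaves out a hydrogen bond from another hydrogen on nitrogen of the diphenylsquaramide to a carbonyl oxygen (two bonds from C7), present at the start and at the end. The carbonyl group on the alkene lies away from the diene (exo), and the other approach is not told here.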